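`C[C:3]1=[CH:2][CH:1]=[CH:7]C1.C[CH:4]=[O:6]`

Question: what does replacing the methyl group on C3 of the diene by a cyano group do to the exo cycloaddition with acetaldehyde?

Begin with the structures as drawn. The methyl member is `C[C:3]1=[CH:2][CH:1]=[CH:7]C1.C[CH:4]=[O:6]>>C[C@@:3]12C[C@@H:7]([CH:1]=[CH:2]1)[C@H:4](C)[O:6]2`, and the cyano member is `N#C[C:3]1=[CH:2][CH:1]=[CH:7]C1.C[CH:4]=[O:6]>>C[C@@H:4]1[C@@H:7]2C[C@@:3](C#N)([CH:2]=[CH:1]2)[O:6]1`. In both, a cyclopentadiene meets the carbonyl group of `C[CH:4]=[O:6]`. The diene of the methyl member is `C[C:3]1=[CH:2][CH:1]=[CH:7]C1`, that of the cyano member `N#C[C:3]1=[CH:2][CH:1]=[CH:7]C1`. Two bonds form: C7-C4 closes between a diene terminus and the carbonyl carbon, and C3-O6 closes between the other terminus and the oxygen. C1-C2 rises to a double bond, while C7-C1, C2-C3 and C4-O6 each drop to a single bond. The reacting atoms form a ring of six atoms at the transition state, exo in both members. The varied group stands on C3 itself, an atom that receives a new bond, the one to oxygen. C4 carries a methyl group in both members, and nothing else is altered.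

From the structures alone, the forecaster reasoned that the carbonyl partner is short of electrons and would react best with a diene that can give electron density. The methyl group was expected to push density into the diene, and the cyano group was expected to pull it out. The forecaster also thought that the carbon-carbon bond would run in front of the carbon-oxygen bond, so that C3 should carry some positive character on the way. A methyl group on C3 should steady that character, whereas a cyano group there should work against it. With both arguments pointing one way, the forecaster expected the methyl member to have the clearly lower barrier, by several units of energy.

A word on conventions comes before any energy: barriers are counted from the separated molecules; unless something else is named they are given in electronic energy, in the gas phase, at ωB97M-V/def2-TZVP//B3LYP-D3(BJ)/def2-SVP. On the question of which member comes first, the blind forecast that the methyl member would have the lower barrier holds: the barrier in electronic energy above the separated molecules at ωB97M-V/def2-TZVP//B3LYP-D3(BJ)/def2-SVP in the gas phase for the cyano member, 26.3 kcal/mol, is higher than that for the methyl member, 19.5 kcal/mol. As for the size of the separation, the blind forecast of 4.0 kcal/mol for the gap by which the methyl member would lie below the other, both barriers taken in electronic energy above the separated molecules at ωB97M-V/def2-TZVP//B3LYP-D3(BJ)/def2-SVP in the gas phase, came out 2.8 kcal/mol too small. In the calculation, the barrier in electronic energy above the separated molecules at ωB97M-V/def2-TZVP//B3LYP-D3(BJ)/def2-SVP in the gas phase of the cyano member lies 6.8 kcal/mol above that of the methyl member.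

Now the transition states, and here by bond order is meant the Wiberg bond order in the IAO basis, at B3LYP-D3(BJ)/def2-SVP. The group stands on C3. The bond to ask about is C3-O6, set against C7-C4. At the transition state of the methyl member, C3-O6 is less advanced than C7-C4. At the transition state of the cyano member, C7-C4 is further along than C3-O6. Regarding position along the path, the transition state is central in both members. Setting the two saddle points side by side, the two members are about the same in the mean share of their change in bond order that the two forming bonds have made, the share of its change in bond order that C7-C4 has made, the share of its change in bond order that C3-O6 has made and the synchronicity, all at the transition state.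

Next, where the step ends: the reaction energy in electronic energy between the separate, relaxed molecules of the two sides at ωB97M-V/def2-TZVP//B3LYP-D3(BJ)/def2-SVP in the gas phase for the cyano member, -5.9 kcal/mol, is higher than that for the methyl member, -13.0 kcal/mol. At the level of the geometries themselves, the barrier in electronic energy above the separated molecules at B3LYP-D3(BJ)/def2-SVP in the gas phase for the methyl member, 16.2 kcal/mol, is lower than that for the cyano member, 23.4 kcal/mol.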